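The question is how high the barrier of this step lies, given that one saddle point can be quoted as several different barriers. The structures show the reacting groups: in `C[S@@:6](=[N:1]C(=O)c1ccco1)[C:2](C)(C)[CH3:3]>>C[S:6][NH:1]C(=O)c1ccco1.C[C:2](C)=[CH2:3]`, S6 carries a methyl group, N1 and the tert-butyl carbon C2. N1 bears an acyl group with a furan ring, and C3 is one of the methyl carbons on C2, with H3 attached to it.

The step drawn here, read from left to right, is a syn elimination of a sulfilimine over five centres, the nitrogen taking the beta hydrogen, giving an alkene and a sulfenamide.

As drawn, H3-N1 forms, while H3-C3 and C2-S6 break, and C3-C2 rises to a double bond.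

The forecaster reasoned that the C2-S6 bond to a quaternary carbon was weak. It judged N1 a better internal base than a sulfoxide oxygen, and it thought that the acyl group would take away part of that basicity. The forecaster assumed that a tert-butyl group would keep a methyl hydrogen near N1 at no conformational cost. It concluded that the barrier would lie under that of a typical sulfoxide elimination.

For the overall energy, the forecaster argued that a weak sulfur-nitrogen ylide bond would give way to a single bond, and that H3-N1 would be a strong new bond. It reasoned that the loss of H3-C3 and of the weak C2-S6 bond would be offset by a stable carbon-carbon pi bond. The forecaster expected the step to run downhill in electronic energy.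

For the numbers, unless something else is named, barriers are counted from the reactant at its lowest located minimum and given in electronic energy, in the gas phase, at ωB97M-V/def2-TZVP//B3LYP-D3(BJ)/def2-SVP. The calculation gives a barrier of 32.1 kcal/mol at ωB97M-V/def2-TZVP//B3LYP-D3(BJ)/def2-SVP in the gas phase, in electronic energy, above the reactant at its lowest located minimum. The blind forecast of 24.0 kcal/mol for the barrier in electronic energy above the reactant at its lowest located minimum at ωB97M-V/def2-TZVP//B3LYP-D3(BJ)/def2-SVP in the gas phase lies 8.1 kcal/mol under the calculated value.

The first correction is the zero-point energy: going from electronic energy to electronic energy with zero-point energy at B3LYP-D3(BJ)/def2-SVP in the gas phase lowers the barrier, counted from the reactant at its lowest located minimum, by 3.6 kcal/mol. The corrected barrier at the reference level is a barrier of 28.5 kcal/mol at ωB97M-V/def2-TZVP//B3LYP-D3(BJ)/def2-SVP in the gas phase, in electronic energy with zero-point energy, above the reactant at its lowest located minimum. Thermal terms come next, with a barrier of 28.5 kcal/mol at ωB97M-V/def2-TZVP//B3LYP-D3(BJ)/def2-SVP in the gas phase, in enthalpy, above the reactant at its lowest located minimum. Entropy then enters, and the saddle point stands at a barrier of 28.4 kcal/mol at ωB97M-V/def2-TZVP//B3LYP-D3(BJ)/def2-SVP in the gas phase, in free energy (harmonic, 1 atm), above the reactant at its lowest located minimum.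

The treatment of low modes after Grimme places the entropy of each vibration between that of a harmonic oscillator and that of a free rotor, closer to the rotor the softer the vibration, and it leaves zero-point energy and enthalpy harmonic. That treatment yields a barrier of 28.5 kcal/mol at ωB97M-V/def2-TZVP//B3LYP-D3(BJ)/def2-SVP in the gas phase, in free energy (low modes after Grimme, 1 atm), above the reactant at its lowest located minimum.

The standard state is the remaining choice. One option is a barrier of 28.4 kcal/mol at ωB97M-V/def2-TZVP//B3LYP-D3(BJ)/def2-SVP in the gas phase, in free energy (harmonic, 1 M), above the reactant at its lowest located minimum. The other is a barrier of 28.5 kcal/mol at ωB97M-V/def2-TZVP//B3LYP-D3(BJ)/def2-SVP in the gas phase, in free energy (low modes after Grimme, 1 M), above the reactant at its lowest located minimum.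

The path ends with a -12.5 kcal/mol reaction energy at B3LYP-D3(BJ)/def2-SVP in the gas phase, in electronic energy, between the minima at the two ends of the path. The calculation places there a -5.4 kcal/mol reaction energy at ωB97M-V/def2-TZVP//B3LYP-D3(BJ)/def2-SVP in the gas phase, in electronic energy, between the minima at the two ends of the path. The products show a 0.4 kcal/mol reaction energy at ωB97M-V/def2-TZVP//B3LYP-D3(BJ)/def2-SVP in the gas phase, in electronic energy, between the separate, relaxed molecules of the two sides. For the overall energy, the blind forecast of -6.0 kcal/mol for the reaction energy in electronic energy between the separate, relaxed molecules of the two sides at ωB97M-V/def2-TZVP//B3LYP-D3(BJ)/def2-SVP in the gas phase lies 6.4 kcal/mol under the calculated value.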